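`C[N+:1]([B-:5](F)(F)[CH2:4][C:8](c1cccc(C#N)c1)=[CH2:9])=[CH2:3]>>C[N:1]([B:5](F)F)[CH2:3][CH2:9][C:8](c1cccc(C#N)c1)=[CH2:4]`

`C[N+:1]([B-:5](F)(F)[CH2:4][C:8](c1ccc(Br)cc1)=[CH2:9])=[CH2:3]>>C[N:1]([B:5](F)F)[CH2:3][CH2:9][C:8](c1ccc(Br)cc1)=[CH2:4]`

The two reactions drawn here belong to one class: read from left to right, each is a transfer of the allyl group from boron to the imine carbon within the adduct of an allylborane with an imine, over a ring of six, giving an aminoborane.

Same in both the 3-cyanophenyl member and the 4-bromophenyl member: the whole reacting frame. N1 carries a methyl group and the formal positive charge, and it is double-bonded to the methylene carbon C3. B5 carries two fluorines and the formal negative charge, and it sits between N1 and the methylene carbon C4. C4 is attached to C8, and C8 is double-bonded to the terminal methylene carbon C9. Counting along the chain from C3 through N1, B5, C4 and C8 to C9 gives six atoms.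

Bond changes, the same for both: C9-C3 forms and C4-B5 breaks. C8-C4 rises to a double bond, while C9-C8 and N1-C3 each drop to a single bond.

The one thing that differs is the aryl group on C8. C8 is one of the six atoms, and it stands next to C9, where a bond forms, and next to C4, where a bond breaks. The 3-cyanophenyl member has a cyano group meta to the ring's link to C8, and the 4-bromophenyl member has a bromine para to that link. Those two substituents sit further off, outside the six atoms.

Each product is a neutral aminoborane with no formal charges. N1 holds its methyl group, C3 and B5, and B5 keeps its two fluorines. The chain runs from N1 through C3 and C9 to C8, which bears the aryl group and a terminal double bond to the methylene carbon C4.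

For either member a barrier is the height above the reactant at its lowest located minimum; a gap is called only where it is larger than 1.0 kcal/mol; the barriers are given in electronic energy, all of them at B3LYP-D3(BJ)/def2-SVP; the geometries come from the gas phase for both media.

The 3-cyanophenyl member's barrier stands at 4.7 kcal/mol and the 4-bromophenyl member's at 3.6 kcal/mol in the gas phase: the 4-bromophenyl member has the lower barrier, by 1.1 kcal/mol.

In a conductor-like polarizable continuum model of acetonitrile one finds a barrier of 6.2 kcal/mol for the 3-cyanophenyl member and of 5.4 kcal/mol for the 4-bromophenyl member: the two lie 0.8 kcal/mol apart, too close to call.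

Between the gas phase and the conductor-like model of acetonitrile the two barriers move by +1.5 kcal/mol (the 3-cyanophenyl member) and +1.8 kcal/mol (the 4-bromophenyl member); with its sign, as the 4-bromophenyl member's barrier less the 3-cyanophenyl member's, the gap reads -1.1 kcal/mol and then -0.8 kcal/mol: a move of 0.3 kcal/mol.

Among 182 counted pairs that 134 reactions of the class form, barriers move by 2.0 kcal/mol in the median, gaps by 0.5 kcal/mol, each taken without its sign; in eight of ten pairs the gap moves by 1.0 kcal/mol at most; of the 117 pairs with a called gap in the gas phase the order is the same in the conductor-like model of acetonitrile for 102, the other way round for none and too close to call for 15; the class's count takes in this pair too.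

For a further pair of this class, the gap in the gas phase carries over to the conductor-like model of acetonitrile as it is, within 1.0 kcal/mol in eight cases of ten; the barriers themselves move at least twice as far: 2.0 kcal/mol in the median against 0.5 kcal/mol; the 1.0 kcal/mol comes from the spread of the gaps' moves and says nothing of the error of the continuum model.

With 0.3 kcal/mol, the move of this pair's gap lies within the allowance of 1.0 kcal/mol; and the order that is called in the gas phase cannot be called in the conductor-like model of acetonitrile.

How often such an estimate holds was counted on some computed cases of the class; for further cases it may hold less often.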